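I start with what is drawn. The first molecule is `C[N:6]([C:4](C(F)F)=[O:1])[Si:2](C)(C)C`. N6 carries a methyl group and Si2, and Si2 carries three methyl groups. C4 is bonded to N6, doubly bonded to O1, and it bears a difluoromethyl group. The second molecule is `C[N:6]([C:4](c1cccnc1)=[O:1])[Si:2](C)(C)C`. It has the same frame, with a 3-pyridyl ring on C4. That is the one change. The varied group sits on C4, and C4 is bonded to both N6 and O1.

Now the step. For the difluoromethyl member it is drawn as `C[N:6]([C:4](C(F)F)=[O:1])[Si:2](C)(C)C>>C/[N:6]=[C:4](\C(F)F)[O:1][Si:2](C)(C)C`. Silicon moves from nitrogen to oxygen. Si2-O1 forms and Si2-N6 breaks. N6-C4 rises to a double bond and C4-O1 drops to a single bond.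

Here is what one would expect from the structures, in a forecaster's reasoning. The forecaster reasoned that the difluoromethyl group would draw electron density from O1. That oxygen should then be a poorer nucleophile toward silicon. The same group should ease the charge on N6, but the forecaster judged the effect at oxygen to be the stronger. The forecaster argued that the 3-pyridyl ring would stabilize the transition state through conjugation. The difluoromethyl group should offer no such help. The forecaster concluded that the 3-pyridyl member would have the lower barrier. The forecaster also guessed the size of the gap.

Unless something else is named, an energy here is an electronic energy at ωB97M-V/def2-TZVP on geometries from B3LYP-D3(BJ)/def2-SVP in the gas phase, and a barrier is counted from the reactant at its lowest located minimum. On the order of the two members, the blind forecast that the 3-pyridyl member would have the lower barrier holds: the barrier in electronic energy above the reactant at its lowest located minimum at ωB97M-V/def2-TZVP//B3LYP-D3(BJ)/def2-SVP in the gas phase for the difluoromethyl member, 18.6 kcal/mol, is higher than that for the 3-pyridyl member, 15.0 kcal/mol. The blind forecast of 2.5 kcal/mol for the gap by which the 3-pyridyl member would lie below the other, both barriers taken in electronic energy above the reactant at its lowest located minimum at ωB97M-V/def2-TZVP//B3LYP-D3(BJ)/def2-SVP in the gas phase, came out 1.1 kcal/mol too small, which counts as a hit. Across the pair, the barrier in electronic energy above the reactant at its lowest located minimum at ωB97M-V/def2-TZVP//B3LYP-D3(BJ)/def2-SVP in the gas phase of the difluoromethyl member lies 3.6 kcal/mol above that of the 3-pyridyl member.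

I go to the transition states now. The varied group stands on C4, and C4 is bonded to O1. The bond to ask about is the forming one, Si2-O1, and beside it the breaking one, Si2-N6. The saddle point of the difluoromethyl member shows 2.02 Å for Si2-O1 and 2.07 Å for Si2-N6 at the transition state of the difluoromethyl member. I turn to the other member. Its saddle point shows 1.99 Å for Si2-O1 and 2.05 Å for Si2-N6 at the transition state of the 3-pyridyl member.

How far have the bonds come? Bond orders are Wiberg bond orders in the IAO basis, at B3LYP-D3(BJ)/def2-SVP. The two members are about the same in the Si2-N6 distance, the mean share of their change in bond order that the two forming and breaking bonds have made and the synchronicity, all at the transition state. And the place on the path? The transition state is central in both members.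

Where does each step end? The products are `C/N=C(/O[Si](C)(C)C)C(F)F` and `C/N=C(/O[Si](C)(C)C)c1cccnc1`. The reaction energy in electronic energy between the separate, relaxed molecules of the two sides at ωB97M-V/def2-TZVP//B3LYP-D3(BJ)/def2-SVP in the gas phase for the 3-pyridyl member, 1.8 kcal/mol, and that for the difluoromethyl member, 2.7 kcal/mol, are about the same.

One comparison of the barriers remains. The barrier in electronic energy above the reactant at its lowest located minimum at B3LYP-D3(BJ)/def2-SVP in the gas phase for the 3-pyridyl member, 16.8 kcal/mol, is lower than that for the difluoromethyl member, 20.5 kcal/mol.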